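Which bonds have to be made and broken between the labelled atoms of `C=[N:7][CH2:4][O:5][CH:6]=O>>[O:5]=[CH2:4].C=[N:7][CH:6]=O`? The steps of one class all share one pattern of changing bonds between the same elements; in this step a carbon-nitrogen bond forms, a carbon-nitrogen bond breaks, a carbon-oxygen bond breaks and a carbon-oxygen single bond becomes a double bond; the members are steps that start from one molecule, taken from two public data sets and computed anew. Of a structure only the changing bonds, and which of them have an atom in common, decide on membership; 10 non-hydrogen atoms is the largest member's size.

What do you have at the start? You have one open chain. A terminal methylene carbon is doubly bonded to N7, N7 is singly bonded to the methylene carbon C4, C4 is singly bonded to O5, and O5 is singly bonded to C6. What sits at each reacting atom? C4 bears two hydrogens, and N7 bears no hydrogen, its double bond going to the terminal methylene carbon. C6 bears one hydrogen and a doubly bonded oxygen, which makes the end of the chain a formate ester.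

Now look at the changes, one carbon at a time. At C6, the bond C6-O5 breaks and the new bond C6-N7 forms. At C4, the bond C4-N7 breaks and C4-O5 rises to a double bond. At the saddle point, C4, O5, C6 and N7 form a ring of four atoms.

What comes out? You get two molecules: formaldehyde, whose double bond joins C4 and O5, and an imine whose N7 now bears the formyl carbon C6.

The two barriers told here count from the minimum at the reactant end of the path; in this class one molecule passes through the saddle point; all at B3LYP-D3(BJ)/def2-SVP in the gas phase, the geometries and harmonic frequencies too. To the electronic barrier is added the change in zero-point energy, the energy that a molecule's vibrations keep even at absolute zero. -1.0 kcal/mol: that is the correction of this step, whose barrier is 42.1 kcal/mol in electronic energy and 41.1 kcal/mol with zero-point energy. 123 of this class's steps give a median correction of -1.9 kcal/mol; their middle four fifths span -2.9 kcal/mol to -1.2 kcal/mol; the step told here lies over that range. For a further step of the class: its electronic barrier less 1.9 kcal/mol, margin 1.0 kcal/mol: enough in at least four of five counted steps. What the median correction gives here, 40.2 kcal/mol, misses the computed 41.1 kcal/mol by 0.9 kcal/mol: inside the margin; the margin is the longer of that range's two sides from the median, so a step beyond the end nearer the median can still lie inside it.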